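Two bonds have to be made in `ClC=[C:2]=[O:7].O=[C:9]=[CH:5]Br>>O=[C:9]1[O:7]/[C:2](=C\Cl)[C@@H:5]1Br`: C5-C2 and C9-O7. None has to break outright. C5-C9 drops to a single bond, and C2-O7 drops to a single bond.

The two starting materials are both ketenes, and as a synthetic chemist I want to see what each one gives to the ring. In `ClC=[C:2]=[O:7]`, C2 is the central carbon and O7 is its oxygen; the chlorine and a hydrogen stand on the unlabelled carbon at the other end. In `O=[C:9]=[CH:5]Br`, C9 is the central carbon, and C5 is the end carbon that carries bromine and a hydrogen; the oxygen on C9 has no label.

Now walk round the ring of `O=[C:9]1[O:7]/[C:2](=C\Cl)[C@@H:5]1Br`: C9 to O7, O7 to C2, C2 to C5, and C5 back to C9. The product as drawn is a lactone with a four-membered ring: one ring oxygen and three ring carbons. The chloro ketene puts its carbon-oxygen pair into the ring, and the bromo ketene puts in its carbon-carbon pair. Put plainly for the bench chemist, the end carbon of the bromo ketene bonds to the central carbon of the chloro ketene, and the oxygen of the chloro ketene bonds to the central carbon of the bromo ketene.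

The rest of each partner stays put. C9 keeps its unlabelled oxygen as the lactone carbonyl. C2 keeps its double bond to the carbon bearing chlorine, and that double bond now stands outside the ring. C5 carries bromine and a hydrogen and is a stereocentre as drawn.

How high is the barrier for these bond changes?

No structure was relaxed in a solvent: each number there rests on single points at the gas-phase geometries and is set against the gas phase; energies are electronic, at B3LYP-D3(BJ)/def2-SVP, the barrier counted from the complex of the two partners; 0.5 kcal/mol or less counts as about the same.

For this ring-forming step the calculation finds a barrier of 15.4 kcal/mol in the gas phase.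

With the conductor-like model, acetonitrile lowers the barrier by 6.1 kcal/mol; toluene lowers it by 3.2 kcal/mol.

With SMD, acetonitrile lowers the barrier by 5.9 kcal/mol; toluene lowers it by 2.8 kcal/mol.

The conductor-like model and SMD lie within 0.5 kcal/mol of each other in the barrier, for each solvent.

The charges are IAO charges.

The labelled atoms are C2 and O7 of the chloro ketene and C5 and C9 of the bromo ketene, and at them C5-C2 and C9-O7 form, and C5-C9 and C2-O7 each drop to a single bond.

At the transition state the labelled atoms bear about as much charge, signs aside, as at the reactant end of the path.

Take 100 steps computed alike whose labelled atoms bear about as much charge, signs aside, at the transition state: acetonitrile in the conductor-like model lowers the barrier in 48 of them, leaves it about the same in 35 and raises it in 17; this step is among the 48 with the lower barrier; in SMD acetonitrile lowers this step's barrier.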